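`CCC[C:4]1=[CH:3][C@@H:7](C)[S:9](=O)(=O)[CH2:5]1>>CCC[C:4](/[CH:3]=[CH:7]/C)=[CH2:5].O=[S:9]=O`

`CC(=O)OC[C:4]1=[CH:3][C@H:7](C)[S:9](=O)(=O)[CH2:5]1>>CC(=O)OC[C:4](/[CH:3]=[CH:7]/C)=[CH2:5].O=[S:9]=O`

Read from left to right, both reactions drawn here are of one class: each is a cheletropic loss of sulfur dioxide from a 3-sulfolene to a diene.

The single change in constitution between the two structures is the group on C4: a propyl chain in the propyl member, and a methylene carrying an acetate ester through its oxygen in the acetoxymethyl member. The rest of the drawing is shared, except that the reactants are drawn with opposite configurations at C7; as C7 is the only stereocentre, this does not affect the barriers. Each reactant is a five-membered ring of S9, C5, C4, C3 and C7. S9 bears two oxygens, C3 and C4 are joined by the ring's double bond, C5 is a methylene, and C7 carries a hydrogen and a methyl group. In both reactions two bonds break, C7-S9 and C5-S9, and no bond forms between atoms that were previously unjoined. C7-C3 rises to a double bond, C4-C5 rises to a double bond, and C3-C4 drops to a single bond. The varied group stands on C4, which keeps its three neighbours and is bonded directly to C5, an atom that loses its bond to S9. The products are sulfur dioxide, made up of S9 and its two oxygens, and an open-chain diene. Its four-carbon backbone runs C5, C4, C3, C7, with C5 as a terminal methylene, the methyl group on C7 and the varied group on C4.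

At 1.0 kcal/mol or less a gap counts as too close to call; all barriers here come from one level, B3LYP-D3(BJ)/def2-SVP, in the gas phase; the two barriers have the same kind of zero: the reactant at its lowest located minimum; both kinds of energy rest on the geometries computed at B3LYP-D3(BJ)/def2-SVP, and the harmonic frequencies are computed there too; a zero-point-corrected energy holds the electronic energy and the zero-point energy of the harmonic vibrations.

The barriers in electronic energy are 19.5 kcal/mol for the propyl member and 16.2 kcal/mol for the acetoxymethyl member: the two lie 3.3 kcal/mol apart, and the acetoxymethyl member has the lower barrier.

In the zero-point-corrected energy the barrier is 17.4 kcal/mol for the propyl member and 14.3 kcal/mol for the acetoxymethyl member: the acetoxymethyl member has the lower barrier, by 3.1 kcal/mol.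

From electronic energy to the zero-point-corrected energy the propyl member's barrier moves by -2.1 kcal/mol and the acetoxymethyl member's by -1.9 kcal/mol; the gap between the two, counted as the acetoxymethyl member's barrier less the propyl member's, changes from -3.3 kcal/mol to -3.1 kcal/mol, by 0.2 kcal/mol.

Over 397 counted pairs, made of 293 reactions of this class, the median size of a barrier's move is 1.9 kcal/mol, that of a gap's move 0.2 kcal/mol; 0.3 kcal/mol or less is the move of eight gaps in ten; where the gap is called in electronic energy, in 225 pairs, the order holds in the zero-point-corrected energy in 211, turns in none and is too close to call in 14; the count takes in this pair too.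

With a further pair of the class in view, the gap in electronic energy stands for the gap in the zero-point-corrected energy, give or take 0.3 kcal/mol in eight cases of ten; a barrier by itself moves by 1.9 kcal/mol in the median, at least twice as far as a gap (0.2 kcal/mol); how true the harmonic treatment is lies outside these numbers.

This pair's gap moves by 0.2 kcal/mol, within the allowance of 0.3 kcal/mol; the order of the two holds, with the acetoxymethyl member the lower in electronic energy as in the zero-point-corrected energy.

How often such an estimate holds was counted on some computed cases of the class; for further cases it may hold less often.

Outside that comparison, on the same geometries, the more reliable ωB97M-V/def2-TZVP gives electronic barriers of 33.3 kcal/mol for the propyl member and 30.7 kcal/mol for the acetoxymethyl member.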